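`C[C@@:4](N)([OH:2])[CH2:6][C:7](=O)O`

Student: I keep seeing one barrier quoted for this fragmentation, but how high is it really, and how does the figure move when the level changes?

Tutor: Begin with the ring in which the bonds change. At the saddle point the reacting atoms O2, C4, C6 and C7 form a ring of four atoms. To see where they come from, look at the reactant `C[C@@:4](N)([OH:2])[CH2:6][C:7](=O)O`. C4 carries a methyl group, an amino group and the hydroxyl oxygen O2. C4 is also bonded to the methylene carbon C6, and C6 is bonded to C7, the carbon of the acid group. Now look at the products, `C[C:4](N)=[CH2:6]` and `O=[C:7](O)[OH:2]`. O2 has left C4 and sits on C7, so C4-O2 breaks and C7-O2 forms. The two carbon fragments have parted, so C6-C7 breaks. What remains between the amino-bearing carbon and the methylene end is C4-C6, which rises to a double bond. That makes four bonds changing in the same step, and the hydroxyl group moves across with its hydrogen still attached.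

The drawings tell us which bonds change. They leave your question open: how high is the climb to that four-membered arrangement? Before any energy we need a convention, and it is this: what follows is electronic energy at B3LYP-D3(BJ)/def2-SVP in the gas phase wherever nothing else is named, with each barrier counted from the minimum at the reactant end of the path. The saddle point and the minima on both sides of it were located at that level, and every other level is a single point on those structures.

For the step at the geometry's own level the calculation gives a barrier of 45.3 kcal/mol in electronic energy above the minimum at the reactant end of the path at B3LYP-D3(BJ)/def2-SVP in the gas phase. Between the ends of the path it gives a 7.7 kcal/mol reaction energy in electronic energy between the minima at the two ends of the path at B3LYP-D3(BJ)/def2-SVP in the gas phase.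

What happens when the dispersion correction is left out of the name and all else is kept? The calculation then gives a barrier of 45.6 kcal/mol in electronic energy above the minimum at the reactant end of the path at B3LYP/def2-SVP//B3LYP-D3(BJ)/def2-SVP in the gas phase, and in electronic energy in the gas phase, the change from B3LYP-D3(BJ)/def2-SVP to B3LYP/def2-SVP//B3LYP-D3(BJ)/def2-SVP moves the barrier, counted from the minimum at the reactant end of the path, by 0.3 kcal/mol, which counts as about the same. The reaction energy there comes out as a 6.6 kcal/mol reaction energy in electronic energy between the minima at the two ends of the path at B3LYP/def2-SVP//B3LYP-D3(BJ)/def2-SVP in the gas phase.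

Next come the two levels with the triple-zeta basis set. For one of them the calculation gives a barrier of 49.7 kcal/mol in electronic energy above the minimum at the reactant end of the path at M06-2X/def2-TZVP//B3LYP-D3(BJ)/def2-SVP in the gas phase. Set against the starting level, in electronic energy in the gas phase, the change from B3LYP-D3(BJ)/def2-SVP to M06-2X/def2-TZVP//B3LYP-D3(BJ)/def2-SVP raises the barrier, counted from the minimum at the reactant end of the path, by 4.4 kcal/mol. The ends of the path are separated by a 9.1 kcal/mol reaction energy in electronic energy between the minima at the two ends of the path at M06-2X/def2-TZVP//B3LYP-D3(BJ)/def2-SVP in the gas phase.

And the remaining level? Here the calculation gives a barrier of 47.0 kcal/mol in electronic energy above the minimum at the reactant end of the path at ωB97M-V/def2-TZVP//B3LYP-D3(BJ)/def2-SVP in the gas phase, along with a 10.1 kcal/mol reaction energy in electronic energy between the minima at the two ends of the path at ωB97M-V/def2-TZVP//B3LYP-D3(BJ)/def2-SVP in the gas phase. Against the geometry's own level, in electronic energy in the gas phase, the change from B3LYP-D3(BJ)/def2-SVP to ωB97M-V/def2-TZVP//B3LYP-D3(BJ)/def2-SVP raises the barrier, counted from the minimum at the reactant end of the path, by 1.7 kcal/mol.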